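Let us begin with what the forecaster had in front of it: `c1ccc(-[c:3]2[cH:1][c:13]([O:12][CH2:10][CH:9]=[CH2:4])[n:11][n:7][c:5]2-c2ccccc2)cc1>>[C:13]1([C@H:1]([C:3](=[C:5](c2ccccc2)[N:7]=[N:11]1)c1ccccc1)[CH2:4][CH:9]=[CH2:10])=[O:12]`. The forecaster thought of the allyl group moving across the ring, off O12 and onto C1. What happens here is a Claisen shift of an allyl aryl ether.

We read the drawing together before going on. The reactant carries a six-membered ring with two adjacent nitrogens and two phenyl groups. Its allyl group sits on O12, and O12 sits on C13. Between the two drawings C10-O12 breaks and C4-C1 forms. C9-C10 becomes a double bond and C4-C9 falls to a single bond. O12-C13 and the ring bonds C3-C5 and N7-N11 each rise to a double bond, and C1 ends up as the ring carbon that bears the allyl group.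

What would all that cost? The forecaster reasoned that the ring would give up its special stabilisation in this step. It reasoned that the new carbonyl would recover part of that cost. The forecaster judged an azo unit beside a carbonyl to be a poor, electron-deficient arrangement, and it expected the poor product to raise the barrier slightly. The forecaster reasoned that an electron-poor ring would make the ether oxygen a better leaving partner. It thought that the oxygen donor would activate C1 through C13. The forecaster assumed that a ring less stabilised than benzene would help slightly, and it expected little electronic help from the phenyl group on C3.

The forecaster pictured a transition state with two long partial bonds. It expected C10-O12 to be clearly stretched because the ring would have to be disrupted. The forecaster expected C4-C1 to be somewhat longer than C10-O12.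

Now we turn to the calculation. A neural network potential named OrbMol v2 gave both energies and geometries. From here on, numbers mean gas-phase electronic energy, counted from the starting minimum.

How high is the saddle point? The calculation shows a barrier of 45.9 kcal/mol. The blind forecast of 38.0 kcal/mol for the barrier proved 7.9 kcal/mol too low. Next on the board comes an 18.1 kcal/mol reaction energy, from start to end of the path. One initial conformer underlies the barrier.

Now the bonds. The Wiberg bond orders come from GFN2-xTB. The saddle point shows a bond order of 0.31 for C10-O12 at the transition state and a bond order of 0.36 for C4-C1. In the allyl unit we read a bond order of 1.49 for C9-C10 and a bond order of 1.45 for C4-C9. Around the ring we find a bond order of 1.24 for C1-C3, a bond order of 1.45 for C3-C5 and a bond order of 1.26 for C5-N7. At the carbonyl carbon we note a bond order of 1.45 for O12-C13 and a bond order of 1.17 for C13-N11. Between the nitrogens stands a bond order of 1.58 for N7-N11.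

Last come the distances. For the breaking bond we have C10-O12 of length 1.44 Å at the reactant end of the path and a C10-O12 distance of 2.08 Å at the transition state. The guess of 2.15 Å for C10-O12 was 0.07 Å too long. The forming bond shows C4-C1 at 1.55 Å at the product end and a C4-C1 distance of 2.12 Å at the saddle point. The guess of 2.28 Å for C4-C1 turned out 0.16 Å too long. The potential approximates ωB97M-V in def2-TZVPD. A fit to DFT on like steps lowered the energy of the saddle point by three tenths of a kcal/mol.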